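`CC(=O)OC[C@:5]1([F:9])[N:2]=[N:7]1`

The reacting carbon C5 of `CC(=O)OC[C@:5]1([F:9])[N:2]=[N:7]1` carries the fluorine atom F9 and a methylene group, and that methylene group bears the single-bonded oxygen of an acetate ester. The step as drawn is `CC(=O)OC[C@:5]1([F:9])[N:2]=[N:7]1>>CC(=O)OC[C:5][F:9].[N:2]#[N:7]`. The step drawn here, read from left to right, is a loss of dinitrogen from a diazirine to a carbene. The left side holds one molecule, whose three-membered ring consists of C5, N2 and N7, with a double bond between the two nitrogen atoms. C5 has four neighbours there: F9, the methylene carbon, N2 and N7. The right side holds two molecules. One is the carbene `CC(=O)OC[C:5][F:9]`, in which C5 has two neighbours, F9 and the methylene carbon. The other is dinitrogen, `[N:2]#[N:7]`, built from N2 and N7, which are joined by a triple bond. The bonds C5-N2 and C5-N7 are lost, and no bond forms between atoms that were unbonded on the left. Both levels are run on one set of geometries, from B3LYP-D3(BJ)/def2-SVP; by reaction energy is meant the difference between the separate, relaxed molecules of the two sides; electronic energies in the gas phase are used throughout. The reaction energy of this step is 9.3 kcal/mol at B3LYP/def2-SVP, 11.8 kcal/mol at B3LYP-D3(BJ)/def2-SVP, a shift of +2.5 kcal/mol. For this class (107 counted steps), the median shift is +3.3 kcal/mol, with eight of ten between +2.5 kcal/mol and +4.5 kcal/mol; this step is among those counted and lies at the lower end of that span. For a further step of this class, add 3.3 kcal/mol to the value at B3LYP/def2-SVP, and the result estimates its reaction energy at B3LYP-D3(BJ)/def2-SVP, with a margin of 1.2 kcal/mol, as far as that span reaches from the median; such a margin covers the move from one level to the other and says nothing of the error left at the second. For this step the rule yields 9.3 kcal/mol plus 3.3 kcal/mol, that is 12.6 kcal/mol; the value computed at B3LYP-D3(BJ)/def2-SVP is 11.8 kcal/mol, a gap of 0.8 kcal/mol, inside the margin. On the same geometries the more reliable ωB97M-V/def2-TZVP gives this step a reaction energy of +5.4 kcal/mol.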